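Read the drawing of the step, `C[C:6]1=[C:2](C=O)[CH2:7][N:4]=[N:1][CH2:8]1>>C[C:6]([C:2](C=O)=[CH2:7])=[CH2:8].[N:4]#[N:1]`, group by group. C2 carries the aldehyde group and C6 carries a methyl group, and a ring double bond joins these two carbons. C7 stands next to C2, C8 stands next to C6, and both are methylene carbons. N4 is bonded to C7, N1 is bonded to C8, and N4 and N1 share a double bond. The reactant is a six-membered ring. Two bonds break, C7-N4 and C8-N1. C7-C2 rises to a double bond, C6-C8 rises to a double bond and C2-C6 drops to a single bond, and N1 and N4 leave as dinitrogen, with N1-N4 rising to a triple bond.

As drawn, from left to right, this step is a retro-Diels-Alder loss of dinitrogen from a 3,6-dihydropyridazine to a diene.

From these structures one would expect a strongly favourable fragmentation, with a conjugated diene and a very stable small molecule as the products. The forecaster reasoned that such a large driving force should bring the transition state early, with the ring still recognisable. The forecaster expected one concerted stage through a single saddle point, with no intermediate. The forecaster reasoned that partial charge and radical character at C7 could spread through C2 into the aldehyde (a mistake, since C2 is the middle carbon of the allyl unit and they would spread to C6 instead), and that C7-N4 should therefore run ahead of C8-N1. It thought that C8 would have only an alkyl-bearing neighbour. The forecaster judged that loss of dinitrogen from such a ring should be easy, and that the aldehyde conjugation in the new diene should lower the cost further. It reasoned that stretching two carbon-nitrogen bonds should still cost energy.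

Now follow the path from the reactant end to the product end. Energies are given in electronic energy at B3LYP-D3(BJ)/def2-SVP in the gas phase, unless something else is named, and a barrier is counted from the minimum at the reactant end of the path. The bond orders are of Wiberg's kind, in the IAO basis and the charges are IAO charges.

The bonds to watch are C7-N4 and C8-N1. 25% into the stretch of the path in which the bonds change, the electronic energy at B3LYP-D3(BJ)/def2-SVP in the gas phase stands at 9.3 kcal/mol above the minimum at the reactant end of the path; C7-N4 is 1.69 Å long (bond order 0.71), C8-N1 is 1.90 Å long (0.58).

Where does the transition state lie? The transition state lies at 29% of the stretch of the path in which the bonds change. The blind forecast that the transition state would be early holds: judged by how far the bond changes have come at the transition state, 39% on average (under 40% early, over 60% late), the transition state is early; the per cent of the stretch says where it lies on the way, which is another measure.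

How high is the climb? The calculation gives a 12.8 kcal/mol barrier in electronic energy above the minimum at the reactant end of the path at ωB97M-V/def2-TZVP//B3LYP-D3(BJ)/def2-SVP in the gas phase. Beside it stands a 9.7 kcal/mol barrier in electronic energy above the minimum at the reactant end of the path at B3LYP-D3(BJ)/def2-SVP in the gas phase. The blind forecast of 27.0 kcal/mol for the barrier in electronic energy above the minimum at the reactant end of the path at B3LYP-D3(BJ)/def2-SVP in the gas phase was 17.3 kcal/mol too high.

Which of the two carbon-nitrogen bonds changes first? C7-N4 reaches half of its change at 40% of the stretch of the path in which the bonds change, and C8-N1 reaches half of its change at 32% of that stretch. The blind forecast that C7-N4 would change before C8-N1 along the path has the numbers leaning against it: they put C8-N1 ahead, though not by enough on every measure for a firm call. As for the shape of the profile, the forecast that the path would run in one stage holds: the path has a single stage.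

Look again at C7-N4 and C8-N1. 96% into the stretch of the path in which the bonds change, the electronic energy at B3LYP-D3(BJ)/def2-SVP in the gas phase stands at 18.7 kcal/mol below the minimum at the reactant end of the path; C7-N4 is 2.46 Å long (bond order 0.06), C8-N1 is 2.54 Å long (0.05).

The point at 96% of that stretch is not the path's end: its energy stands 11.2 kcal/mol above the minimum at the product end of the path. The calculation finds a -29.9 kcal/mol reaction energy in electronic energy between the minima at the two ends of the path at B3LYP-D3(BJ)/def2-SVP in the gas phase. This step's reaction energy is better taken from ωB97M-V/def2-TZVP, which on the same geometries gives -35.9 kcal/mol.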